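Which bonds change in the step drawn here, and how high is its barrier? The step as drawn is `[BH3-:5][NH3+:9].C1CC1[N:6]=[CH2:7]>>[BH2:5][NH2:9].C1CC1[NH:6][CH3:7]`. The step drawn here, read from left to right, is a transfer of two hydrogens from an amine borane to an imine. In `[BH3-:5][NH3+:9]`, B5 is bonded to N9, boron carries the formal negative charge and nitrogen the formal positive one, and each of these two atoms bears three hydrogens, H5 on B5 and H9 on N9 among them. In `[CH2:7]=[N:6]C1CC1`, N6 bears a cyclopropyl group and is double-bonded to C7, a methylene end. H9-N9 and B5-H5 break; H9-N6 and H5-C7 form, and C7-N6 drops to a single bond. The products are `[CH3:7][NH:6]C1CC1`, in which N6 now bears the former H9 and C7 bears three hydrogens, and `[BH2:5][NH2:9]`, in which B5 and N9 bear two hydrogens each and no formal charge. In this class two molecules meet at the saddle point; its barriers here are measured from the separated molecules, at B3LYP-D3(BJ)/def2-SVP, gas phase, on that level's own geometries and harmonic frequencies. To the electronic barrier is added the change in zero-point energy, the energy that a molecule's vibrations keep even at absolute zero. The electronic barrier of this step, 5.6 kcal/mol, becomes 4.3 kcal/mol with zero-point energy: the correction amounts to -1.3 kcal/mol. Four in five of 78 counted steps of the class show a correction from -1.9 kcal/mol to -0.8 kcal/mol, median -1.3 kcal/mol; this step's correction lies inside that range. To estimate a further step of this class, take 1.3 kcal/mol off its electronic barrier and expect to be within 0.6 kcal/mol, as for at least four in five counted steps. Here: 5.6 kcal/mol less 1.3 kcal/mol leaves 4.3 kcal/mol, against 4.3 kcal/mol computed: 0.0 kcal/mol apart, inside the margin. This step's electronic barrier is better taken from ωB97M-V/def2-TZVP, which on the same geometries gives 13.2 kcal/mol.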